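`CC(=O)[C:5]([CH:4]=[CH2:7])=[CH2:1].FC(F)[CH:6]=[O:2]`

How far does the barrier of this one step differ from level to level?

Take the ring of reacting atoms at the saddle point: six atoms, C1, C5, C4, C7, C6 and O2, in the reaction `CC(=O)[C:5]([CH:4]=[CH2:7])=[CH2:1].FC(F)[CH:6]=[O:2]>>CC(=O)[C:5]1=[CH:4][CH2:7][C@@H:6](C(F)F)[O:2][CH2:1]1`. Read the left side atom by atom. In `[CH2:7]=[CH:4][C:5](=[CH2:1])C(C)=O`, C1 is a methylene end on C5, C7 is the methylene end of the vinyl arm on C4, and the acetyl group stands on C5. In `[O:2]=[CH:6]C(F)F`, C6 is double-bonded to O2 and bears the difluoromethyl group.

As drawn, from left to right, this step is a hetero-Diels-Alder reaction of a diene with a heterodienophile.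

Pair the ends: C7 meets C6 and C1 meets O2, so two bonds form, C7-C6 and C1-O2. In the same step C4-C5 rises to a double bond. C7-C4 drops to a single bond, C5-C1 drops to a single bond, and C6-O2 drops to a single bond. The right side, `CC(=O)[C:5]1=[CH:4][CH2:7][C@@H:6](C(F)F)[O:2][CH2:1]1`, holds a six-membered ring with O2 in it, and the acetyl group stays on C5. The transition state is endo, with difluoromethyl as the reference group.

Now to your question. The saddle point and the minima on both sides were optimised at B3LYP-D3(BJ)/def2-SVP. Every other level here is a single point on those geometries: the atoms stay where that optimisation left them, and the energy alone is evaluated anew. Two things are open. In which direction, and by how much, does the barrier shift at each other level? And how high is it at each one?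

The setting, unless another is named: electronic energy, B3LYP-D3(BJ)/def2-SVP, the gas phase, with a barrier measured from the separated molecules.

Take the shifts in turn. For a swap of basis set alone, from B3LYP-D3(BJ)/def2-SVP to B3LYP-D3(BJ)/6-31G(d)//B3LYP-D3(BJ)/def2-SVP the barrier, counted from the separated molecules, moves by 0.8 kcal/mol: the two values count as about the same; both barriers are in electronic energy in the gas phase. For a new functional on the same basis set, from B3LYP-D3(BJ)/def2-SVP to PBE0-D3(BJ)/def2-SVP//B3LYP-D3(BJ)/def2-SVP the barrier, counted from the separated molecules, falls by 2.2 kcal/mol; both barriers are in electronic energy in the gas phase. For a new functional and a new basis set at once, from B3LYP-D3(BJ)/def2-SVP to ωB97X-D/def2-TZVP//B3LYP-D3(BJ)/def2-SVP the barrier, counted from the separated molecules, rises by 6.7 kcal/mol; both barriers are in electronic energy in the gas phase.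

And the barriers themselves, in the same order of levels? With the saddle point and the minima on both sides kept as optimised at B3LYP-D3(BJ)/def2-SVP, the barrier in electronic energy above the separated molecules in the gas phase comes to 9.1 kcal/mol at B3LYP-D3(BJ)/def2-SVP, 8.3 kcal/mol at B3LYP-D3(BJ)/6-31G(d), 6.9 kcal/mol at PBE0-D3(BJ)/def2-SVP and 15.8 kcal/mol at ωB97X-D/def2-TZVP.

Now the reaction energies, in that order again. The level of the geometry yields a -39.4 kcal/mol reaction energy in electronic energy between the separate, relaxed molecules of the two sides at B3LYP-D3(BJ)/def2-SVP in the gas phase. With the swap of basis set, the step has a -39.1 kcal/mol reaction energy in electronic energy between the separate, relaxed molecules of the two sides at B3LYP-D3(BJ)/6-31G(d)//B3LYP-D3(BJ)/def2-SVP in the gas phase. With the new functional on the same basis set, the calculation arrives at a -48.5 kcal/mol reaction energy in electronic energy between the separate, relaxed molecules of the two sides at PBE0-D3(BJ)/def2-SVP//B3LYP-D3(BJ)/def2-SVP in the gas phase. The remaining level gives a -38.1 kcal/mol reaction energy in electronic energy between the separate, relaxed molecules of the two sides at ωB97X-D/def2-TZVP//B3LYP-D3(BJ)/def2-SVP in the gas phase.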